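`C[C:4](C)=[S+:7][O-:5].Fc1cc(F)cc([C:8]#[CH:2])c1`

Five atoms make up the ring in which the bonds change: C4, S7 and O5 from `C[C:4](C)=[S+:7][O-:5]`, and the two alkyne carbons C8 and C2 from `Fc1cc(F)cc([C:8]#[CH:2])c1`. C4 carries two methyl groups and a double bond to S7. S7 carries O5, with a formal positive charge on sulfur and a formal negative charge on oxygen. C8 is the substituted carbon of the alkyne, with the difluorophenyl group on it, and C2 carries a hydrogen.

C4 and O5 are the two ends of the three-atom unit, and each must bond to one alkyne carbon. There are two ways to pair them. On the substituted carbon at carbon path, `C[C:4](C)=[S+:7][O-:5].Fc1cc(F)cc([C:8]#[CH:2])c1>>C[C:4]1(C)[S:7][O:5][CH:2]=[C:8]1c1cc(F)cc(F)c1`, C8 bonds to carbon: the new bonds are C4-C8 and O5-C2. On the substituted carbon at oxygen path, `C[C:4](C)=[S+:7][O-:5].Fc1cc(F)cc([C:8]#[CH:2])c1>>C[C:4]1(C)[S:7][O:5][C:8](c2cc(F)cc(F)c2)=[CH:2]1`, C8 bonds to oxygen: the new bonds are C4-C2 and O5-C8. Two bonds form on each path. C4-S7 drops to a single bond in both products, and the triple bond between C8 and C2 ends up as a double bond. The products `C[C:4]1(C)[S:7][O:5][CH:2]=[C:8]1c1cc(F)cc(F)c1` and `C[C:4]1(C)[CH:2]=[C:8](c2cc(F)cc(F)c2)[O:5][S:7]1` are both five-membered rings. They differ in the neighbour of the carbon that holds the difluorophenyl group: C4 in the first, O5 in the second. How far have the bonds come at each transition state, how high does each path reach, and what tells the two saddle points apart?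

The bond orders are of Wiberg's kind, in the IAO basis and the charges are IAO charges, at B3LYP-D3(BJ)/def2-SVP. In the calculation, the transition state is early in both paths.

How high is each saddle point above the shared starting molecules? What follows is electronic energy at ωB97M-V/def2-TZVP on geometries from B3LYP-D3(BJ)/def2-SVP in the gas phase wherever nothing else is named, with each barrier counted from the separated molecules. With the two paths set side by side, the barrier in electronic energy above the separated molecules at ωB97M-V/def2-TZVP//B3LYP-D3(BJ)/def2-SVP in the gas phase on the substituted carbon at carbon path, 22.8 kcal/mol, and that on the substituted carbon at oxygen path, 23.2 kcal/mol, are about the same.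

Can the calculation tell the two paths apart by height? Put as a gap, the barrier in electronic energy above the separated molecules at ωB97M-V/def2-TZVP//B3LYP-D3(BJ)/def2-SVP in the gas phase of the substituted carbon at oxygen path and that of the substituted carbon at carbon path lie 0.4 kcal/mol apart, which counts as about the same. As for a verdict, the substituted carbon at carbon path and the substituted carbon at oxygen path lie too close to name a winner.

Do the saddle points differ in overall progress? On that count, the two paths are about the same in the mean share of their change in bond order that the two forming bonds have made and the charge on C4, all at the transition state.

How evenly do the two new bonds form at each transition state? The synchronicity at the transition state of the substituted carbon at oxygen path, 0.60, is smaller than that at the transition state of the substituted carbon at carbon path, 0.74. Which of the two new bonds has come further on the substituted carbon at oxygen path? There, at the transition state of the substituted carbon at oxygen path, C4-C2 is further along than O5-C8.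

Where does the charge stand at the two saddle points? O5 carries the formal negative charge in the starting molecule, and it takes up a new bond on both paths. The computed structures give this contrast: the charge on O5 at the transition state of the substituted carbon at oxygen path, -0.73 e, is more negative than that at the transition state of the substituted carbon at carbon path, -0.64 e. The two alkyne carbons carry a charge of -0.12 e on C8 at the transition state of the substituted carbon at carbon path and a charge of -0.08 e on C2. On the other path, the same atoms carry a charge of 0.03 e on C8 at the transition state of the substituted carbon at oxygen path and a charge of -0.23 e on C2.

What do the two rings come to once they are closed? For the two products, the reaction energy in electronic energy between the separate, relaxed molecules of the two sides at ωB97M-V/def2-TZVP//B3LYP-D3(BJ)/def2-SVP in the gas phase on the substituted carbon at oxygen path, -49.1 kcal/mol, is lower than that on the substituted carbon at carbon path, -45.9 kcal/mol.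

The same saddle points can also be read at the level that supplied the geometries, and there the barrier in electronic energy above the separated molecules at B3LYP-D3(BJ)/def2-SVP in the gas phase on the substituted carbon at carbon path, 11.4 kcal/mol, is lower than that on the substituted carbon at oxygen path, 12.9 kcal/mol.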